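Start with what is drawn. In the diazo compound `c1ccc([CH:6]=[N+:3]=[N-:2])cc1` the carbon C6 carries a phenyl ring and one hydrogen, and it is bonded to N3, which is bonded in turn to the terminal nitrogen N2. In the alkyne `c1coc([C:8]#[CH:4])c1` the triple bond joins C8, which carries a furan ring, to C4, which carries a hydrogen. C6 and N2 are the two ends that have to bond to the alkyne, and the product is a ring of five atoms.

That leaves a fork with two ways to pair the ends. On the substituted carbon at carbon path, `c1ccc([CH:6]=[N+:3]=[N-:2])cc1.c1coc([C:8]#[CH:4])c1>>c1ccc([C@@H:6]2[N:3]=[N:2][CH:4]=[C:8]2c2ccco2)cc1`, C6-C8 and N2-C4 form, and the furan-bearing carbon ends up bonded to the phenyl-bearing carbon. On the substituted carbon at nitrogen path, `c1ccc([CH:6]=[N+:3]=[N-:2])cc1.c1coc([C:8]#[CH:4])c1>>c1ccc([C@H:6]2[N:3]=[N:2][C:8](c3ccco3)=[CH:4]2)cc1`, C6-C4 and N2-C8 form, and the furan-bearing carbon ends up bonded to nitrogen. In both products C6-N3 drops to a single bond and the alkyne triple bond has become a ring double bond.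

Which pairing should go with the lower barrier? The forecaster reasoned that C6 would be the electron-rich end of the diazo unit and that it would bond first. It expected the unsubstituted end C4 to be the electron-poorer alkyne carbon, and it thought that C8 could carry a developing deficit through the furan ring. It mistakenly held that attack of C6 on C4 should leave the deficit on C8, where the furan ring could spread it out, but attack by an electron-rich end would leave an excess of electrons there, not a deficit. Attack of C6 on C8 should, on the same mistaken premise, leave the deficit on C4 with a hydrogen alone beside it, and it should also force the phenyl and furan rings toward one another. The forecaster argued that both effects would point the same way, and that the substituted carbon at nitrogen path would have the lower barrier.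

Convention for everything below: the setting, unless another is named: electronic energy, ωB97M-V/def2-TZVP//B3LYP-D3(BJ)/def2-SVP, the gas phase, with a barrier measured from the separated molecules. The blind forecast that the substituted carbon at nitrogen path would have the lower barrier does not hold: the barrier in electronic energy above the separated molecules at ωB97M-V/def2-TZVP//B3LYP-D3(BJ)/def2-SVP in the gas phase on the substituted carbon at carbon path, 13.9 kcal/mol, and that on the substituted carbon at nitrogen path, 14.0 kcal/mol, are about the same.

Now the transition states, bond by bond. The bond orders are of Wiberg's kind, in the IAO basis, at B3LYP-D3(BJ)/def2-SVP. How far has each new bond come? C6-C8 has covered 27% of the way to its product bond order at the transition state of the substituted carbon at carbon path, and N2-C4 has covered 26% of the way to its product bond order. C6-C4 has covered 30% of the way to its product bond order at the transition state of the substituted carbon at nitrogen path, and N2-C8 has covered 22% of the way to its product bond order.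

Back to the two barriers for the verdict. The barrier in electronic energy above the separated molecules at ωB97M-V/def2-TZVP//B3LYP-D3(BJ)/def2-SVP in the gas phase of the substituted carbon at nitrogen path and that of the substituted carbon at carbon path lie 0.1 kcal/mol apart, which counts as about the same. The substituted carbon at carbon path and the substituted carbon at nitrogen path lie too close to name a winner.

What can still be said about the two saddle points? Set next to each other, the mean share of their change in bond order that the two forming bonds have made at the transition state of the substituted carbon at carbon path, 27%, and that at the transition state of the substituted carbon at nitrogen path, 26%, are about the same. On position along the path, the transition state is early in both paths. How evenly do the two new bonds share the work in each? Here the synchronicity at the transition state of the substituted carbon at nitrogen path, 0.83, is smaller than that at the transition state of the substituted carbon at carbon path, 0.97.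

Once the ring is closed, where does each path end? For the two products, the reaction energy in electronic energy between the separate, relaxed molecules of the two sides at ωB97M-V/def2-TZVP//B3LYP-D3(BJ)/def2-SVP in the gas phase on the substituted carbon at carbon path, -56.4 kcal/mol, and that on the substituted carbon at nitrogen path, -55.5 kcal/mol, are about the same.

Final check, the same pair of barriers from the geometry's own level: the barrier in electronic energy above the separated molecules at B3LYP-D3(BJ)/def2-SVP in the gas phase on the substituted carbon at carbon path, 10.3 kcal/mol, and that on the substituted carbon at nitrogen path, 10.7 kcal/mol, are about the same.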